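Start with the groups on the reacting carbons in `FC(F)(F)/[CH:9]=[CH:3]/[CH:7]=[CH2:8].O=[N+]([O-])/[CH:5]=[CH:1]/C(F)(F)F>>O=[N+]([O-])[C@@H:5]1[CH2:8][CH:7]=[CH:3][C@@H:9](C(F)(F)F)[C@H:1]1C(F)(F)F`. On the diene, C9 carries a trifluoromethyl group and C8 is a bare methylene end. On the other partner, C5 carries the nitro group and C1 a trifluoromethyl group. Two bonds form, C8-C5 and C9-C1, and C7-C3 rises to a double bond, while C9-C3, C7-C8 and C5-C1 drop to single bonds. The product is a six-membered ring with the two trifluoromethyl groups on neighbouring carbons and the nitro group next to one of them.

The step drawn here, read from left to right, is a Diels-Alder reaction.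

The forecaster reasoned that the nitro and trifluoromethyl groups should pull electron density out of the alkene partner. It reasoned that the trifluoromethyl group on C9 would also drain the diene and weaken the attraction between the two. The forecaster judged this pairing of C8 with C5 to be the electronically less favoured one. It expected the two neighbouring trifluoromethyl groups to repel each other, and it concluded that the barrier should stand above that of a plain unsubstituted case. For the overall energy, the forecaster reasoned that turning two pi bonds into two sigma bonds should be strongly downhill, and that the neighbouring trifluoromethyl groups should give some of that back.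

Now for the height of the climb. Unless something else is named, barriers are counted from the separated molecules and given in electronic energy, in the gas phase, at ωB97M-V/def2-TZVP//B3LYP-D3(BJ)/def2-SVP. The calculation arrives at a barrier that comes to 15.1 kcal/mol in electronic energy above the separated molecules at ωB97M-V/def2-TZVP//B3LYP-D3(BJ)/def2-SVP in the gas phase. The blind forecast of 27.0 kcal/mol for the barrier in electronic energy above the separated molecules at ωB97M-V/def2-TZVP//B3LYP-D3(BJ)/def2-SVP in the gas phase turned out 11.9 kcal/mol too high.

Zero-point motion brings a barrier that comes to 17.0 kcal/mol in electronic energy with zero-point energy above the separated molecules at ωB97M-V/def2-TZVP//B3LYP-D3(BJ)/def2-SVP in the gas phase. The enthalpy of activation is the heat a mole of reactants must take up at constant pressure to reach the transition state. Next comes a barrier that comes to 16.0 kcal/mol in enthalpy above the separated molecules at ωB97M-V/def2-TZVP//B3LYP-D3(BJ)/def2-SVP in the gas phase. Moving to free energy, the step has a barrier that comes to 31.9 kcal/mol in free energy (harmonic, 1 atm) above the separated molecules at ωB97M-V/def2-TZVP//B3LYP-D3(BJ)/def2-SVP in the gas phase. Treating the low modes differently brings a barrier that comes to 32.3 kcal/mol in free energy (low modes after Grimme, 1 atm) above the separated molecules at ωB97M-V/def2-TZVP//B3LYP-D3(BJ)/def2-SVP in the gas phase. On the other standard state, the step shows a barrier that comes to 30.0 kcal/mol in free energy (harmonic, 1 M) above the separated molecules at ωB97M-V/def2-TZVP//B3LYP-D3(BJ)/def2-SVP in the gas phase. The low modes on that standard state leave a barrier that comes to 30.4 kcal/mol in free energy (low modes after Grimme, 1 M) above the separated molecules at ωB97M-V/def2-TZVP//B3LYP-D3(BJ)/def2-SVP in the gas phase.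

The path ends in a -40.0 kcal/mol reaction energy in electronic energy between the minima at the two ends of the path at B3LYP-D3(BJ)/def2-SVP in the gas phase. The same ends show a -43.6 kcal/mol reaction energy in electronic energy between the minima at the two ends of the path at ωB97M-V/def2-TZVP//B3LYP-D3(BJ)/def2-SVP in the gas phase. The two sides have a -49.3 kcal/mol reaction energy in electronic energy between the separate, relaxed molecules of the two sides at ωB97M-V/def2-TZVP//B3LYP-D3(BJ)/def2-SVP in the gas phase. The blind forecast of -30.0 kcal/mol for the reaction energy in electronic energy between the separate, relaxed molecules of the two sides at ωB97M-V/def2-TZVP//B3LYP-D3(BJ)/def2-SVP in the gas phase turned out 19.3 kcal/mol too high.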